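`COC(=O)[N-:3]/[N+:4](C)=[N:1]/C.c1cc([C:2]#[CH:7])co1`

Start with the bonds that have to be made, N1-C2 and N3-C7, and read them off the step as drawn: `COC(=O)[N-:3]/[N+:4](C)=[N:1]/C.c1cc([C:2]#[CH:7])co1>>COC(=O)[N:3]1[N:4](C)[N:1](C)[C:2](c2ccoc2)=[CH:7]1`. The step drawn here, read from left to right, is a 1,3-dipolar cycloaddition of an azimine to an alkyne.

What do you have on the left? One molecule, `C/[N:1]=[N+:4](\C)[N-:3]C(=O)OC`, is built on a chain of three nitrogens, N3, N4 and N1. N3 at one end carries the formal negative charge and a methoxycarbonyl group. N4 in the middle carries the formal positive charge and a methyl group, and it is joined by a double bond to N1, which bears a methyl group of its own. The other molecule, `[CH:7]#[C:2]c1ccoc1`, is a furan, a five-membered ring with one oxygen, and the alkyne stands on its beta carbon. C2 is the alkyne carbon bonded to that ring, and C7 is the alkyne carbon that carries a hydrogen.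

Which end of the chain meets which end of the alkyne? N1 bonds to C2, the carbon with the furan on it, and N3 bonds to C7, the carbon with the hydrogen. What becomes of the multiple bonds? N1-N4 drops to a single bond, and C2-C7 goes from a triple bond to a double bond. And the formal charges? The product, `COC(=O)[N:3]1[CH:7]=[C:2](c2ccoc2)[N:1](C)[N:4]1C`, is drawn with none, and its new five-membered ring holds N3, N4, N1, C2 and C7.

One level serves throughout, B3LYP-D3(BJ)/def2-SVP, and the energies are electronic; as its zero a barrier has the separated molecules; nothing was optimised in a solvent model: the gas-phase geometries are kept, and the energy in such a model is computed on them as they are. The barrier of this step is 6.2 kcal/mol in the gas phase, 9.1 kcal/mol in a conductor-like polarizable continuum model of toluene, and the shift is +2.9 kcal/mol. Among the steps counted for the class, 406 in all, the barrier shifts by a median of +2.0 kcal/mol, in eight of ten steps by +0.8 kcal/mol to +3.3 kcal/mol; this step, itself counted, lies within that span. For a further step that belongs to this class, add 2.0 kcal/mol to the value in the gas phase, and the result estimates that step's barrier in the conductor-like model of toluene; the margin that goes with the estimate is 1.3 kcal/mol (so far does the span reach from its median); the margin speaks of the shift alone and leaves open whether the continuum model is right; at 1.3 kcal/mol the margin is over half of the median's 2.0 kcal/mol: the rule says which way the barrier shifts rather than how far. With this step's own numbers the rule reads 6.2 kcal/mol plus 2.0 kcal/mol, or 8.2 kcal/mol, and the calculation in the conductor-like model of toluene has 9.1 kcal/mol, a distance of 0.9 kcal/mol, inside the margin; the barrier in the gas phase, left as it is, lies 2.9 kcal/mol from the value computed in the conductor-like model of toluene.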